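Notes to self on `CCO/[CH:8]=[CH:7]\[O:2][CH2:6]/[CH:9]=[CH:3]/C>>CCO[C@@H:8]([C@H:3](C)[CH:9]=[CH2:6])[CH:7]=[O:2]`. Start with what sits where in `CCO/[CH:8]=[CH:7]\[O:2][CH2:6]/[CH:9]=[CH:3]/C`. O2 links two pieces: on one side the vinyl carbon C7, whose double-bond partner C8 carries an ethoxy group; on the other side the methylene C6, which is attached to C9, and C9 is double-bonded to C3, which carries a methyl group. So C8, C7, O2, C6, C9 and C3 make one continuous chain, an allyl vinyl ether with an alkoxy group at one terminus and a methyl group at the other.

Compare with `CCO[C@@H:8]([C@H:3](C)[CH:9]=[CH2:6])[CH:7]=[O:2]`. C8-C3 forms, and O2-C6 breaks. C7-O2 rises to a double bond, which leaves an aldehyde at C7, and C6-C9 rises to a double bond, giving a terminal vinyl group. C8-C7 drops to a single bond, and C9-C3 drops to a single bond. C8 and C3 both end up as stereocentres, one bearing the ethoxy group, the other the methyl group. At the saddle point the reacting atoms form a ring of six atoms, and its shape is a boat.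

The saddle point and the minima on either side of it were optimised at B3LYP-D3(BJ)/def2-SVP; any other level here is a single point on those structures. Questions to keep in view: how high is the barrier at the geometry's own level, what do the other two levels say for the same step, and how far does each stand from the first?

Convention for what follows: unless something else is named, an energy here is an electronic energy at B3LYP-D3(BJ)/def2-SVP in the gas phase, and a barrier is counted from the reactant at its lowest located minimum.

Barriers: keeping the structures of the saddle point and of the minima on both sides as B3LYP-D3(BJ)/def2-SVP gave them, the barrier in electronic energy above the reactant at its lowest located minimum in the gas phase is 26.0 kcal/mol at B3LYP-D3(BJ)/def2-SVP, 35.2 kcal/mol at M06-2X/def2-TZVP and 29.9 kcal/mol at PBE0-D3(BJ)/def2-SVP.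

Next the energy of the whole step, from reactant to product. At the geometry's own level the calculation finds a reaction energy in electronic energy between the separate, relaxed molecules of the two sides at B3LYP-D3(BJ)/def2-SVP in the gas phase that comes to -14.5 kcal/mol. The second level in the list has a reaction energy in electronic energy between the separate, relaxed molecules of the two sides at M06-2X/def2-TZVP//B3LYP-D3(BJ)/def2-SVP in the gas phase that comes to -14.8 kcal/mol. For the third, the result is a reaction energy in electronic energy between the separate, relaxed molecules of the two sides at PBE0-D3(BJ)/def2-SVP//B3LYP-D3(BJ)/def2-SVP in the gas phase that comes to -15.3 kcal/mol.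

Now the shifts in the barrier, same order of levels. Going from B3LYP-D3(BJ)/def2-SVP to M06-2X/def2-TZVP//B3LYP-D3(BJ)/def2-SVP, in electronic energy in the gas phase, raises the barrier, counted from the reactant at its lowest located minimum, by 9.2 kcal/mol. Going from B3LYP-D3(BJ)/def2-SVP to PBE0-D3(BJ)/def2-SVP//B3LYP-D3(BJ)/def2-SVP, in electronic energy in the gas phase, raises the barrier, counted from the reactant at its lowest located minimum, by 4.0 kcal/mol.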